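Question: how high is the barrier for the loss of carbon monoxide from `C[N:8]1[C:4](=[O:7])[C:3](=O)[CH:1]=[C:2]1c1ccc([N+](=O)[O-])cc1`, and what can the word barrier stand for in this case? The ring of this molecule has five atoms. N8 carries a methyl group and C2 carries a nitrophenyl group, while C1 carries a hydrogen. C4 is a carbonyl carbon bonded to N8 and to C3, and C3 is a second carbonyl carbon. N8-C4 and C4-C3 break, and C4 leaves with O7 as carbon monoxide. The open chain `C/[N:8]=[C:2](/[CH:1]=[C:3]=O)c1ccc([N+](=O)[O-])cc1` remains: N8-C2 rises to a double bond, C3-C1 rises to a double bond, and C1-C2 drops to a single bond.

From these structures one would expect a cost for stretching two sigma bonds at once and for giving up the amide delocalisation between N8 and C4. The forecaster reasoned that the growing triple bond of carbon monoxide and the new conjugation between imine and ketene would work against that cost. The forecaster judged a ketene to be energetically poor, and it expected the step to be uphill in electronic energy.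

For the numbers, barriers are counted from the reactant at its lowest located minimum; unless something else is named they are given in electronic energy, in the gas phase, at ωB97M-V/def2-TZVP//B3LYP-D3(BJ)/def2-SVP. The calculation gives a barrier of 42.6 kcal/mol in electronic energy above the reactant at its lowest located minimum at ωB97M-V/def2-TZVP//B3LYP-D3(BJ)/def2-SVP in the gas phase. Concerning the height of the saddle point, the blind forecast of 37.0 kcal/mol for the barrier in electronic energy above the reactant at its lowest located minimum at ωB97M-V/def2-TZVP//B3LYP-D3(BJ)/def2-SVP in the gas phase was 5.6 kcal/mol too low. The overall step comes with a 29.8 kcal/mol reaction energy in electronic energy between the separate, relaxed molecules of the two sides at ωB97M-V/def2-TZVP//B3LYP-D3(BJ)/def2-SVP in the gas phase. The blind forecast of 9.0 kcal/mol for the reaction energy in electronic energy between the separate, relaxed molecules of the two sides at ωB97M-V/def2-TZVP//B3LYP-D3(BJ)/def2-SVP in the gas phase was 20.8 kcal/mol too low.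

Zero-point energy is the vibrational energy that a molecule keeps even in its lowest vibrational state. With that term included, the saddle point stands at a barrier of 39.1 kcal/mol in electronic energy with zero-point energy above the reactant at its lowest located minimum at ωB97M-V/def2-TZVP//B3LYP-D3(BJ)/def2-SVP in the gas phase. The next kind of energy brings a barrier of 39.9 kcal/mol in enthalpy above the reactant at its lowest located minimum at ωB97M-V/def2-TZVP//B3LYP-D3(BJ)/def2-SVP in the gas phase. Then comes a barrier of 37.8 kcal/mol in free energy (harmonic, 1 atm) above the reactant at its lowest located minimum at ωB97M-V/def2-TZVP//B3LYP-D3(BJ)/def2-SVP in the gas phase. A change of standard state brings a barrier of 37.8 kcal/mol in free energy (harmonic, 1 M) above the reactant at its lowest located minimum at ωB97M-V/def2-TZVP//B3LYP-D3(BJ)/def2-SVP in the gas phase. The treatment of low modes yields a barrier of 38.2 kcal/mol in free energy (low modes after Grimme, 1 atm) above the reactant at its lowest located minimum at ωB97M-V/def2-TZVP//B3LYP-D3(BJ)/def2-SVP in the gas phase. With the other standard state, this becomes a barrier of 38.2 kcal/mol in free energy (low modes after Grimme, 1 M) above the reactant at its lowest located minimum at ωB97M-V/def2-TZVP//B3LYP-D3(BJ)/def2-SVP in the gas phase.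

Turning to the method, keeping the structures of the saddle point and of the minima on both sides as B3LYP-D3(BJ)/def2-SVP gave them, the barrier in electronic energy above the reactant at its lowest located minimum in the gas phase is 44.6 kcal/mol at B3LYP-D3(BJ)/def2-SVP, 42.3 kcal/mol at M06-2X/6-311+G(d,p), 42.5 kcal/mol at M06-2X/def2-TZVP, 45.6 kcal/mol at ωB97X-D/def2-TZVP and 42.6 kcal/mol at ωB97M-V/def2-TZVP. Measured against the level of the geometries, going from B3LYP-D3(BJ)/def2-SVP to M06-2X/6-311+G(d,p)//B3LYP-D3(BJ)/def2-SVP, in electronic energy in the gas phase, lowers the barrier, counted from the reactant at its lowest located minimum, by 2.3 kcal/mol. Likewise, going from B3LYP-D3(BJ)/def2-SVP to M06-2X/def2-TZVP//B3LYP-D3(BJ)/def2-SVP, in electronic energy in the gas phase, lowers the barrier, counted from the reactant at its lowest located minimum, by 2.1 kcal/mol.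

The continuum models come last: going from the gas phase to a conductor-like polarizable continuum model of toluene at B3LYP-D3(BJ)/def2-SVP, in electronic energy, raises the barrier, counted from the reactant at its lowest located minimum, by 2.9 kcal/mol, and going from the gas phase to the SMD (solvation model based on density) continuum model of toluene at B3LYP-D3(BJ)/def2-SVP, in electronic energy, raises the barrier, counted from the reactant at its lowest located minimum, by 4.6 kcal/mol. Further, going from the gas phase to a conductor-like polarizable continuum model of acetonitrile at B3LYP-D3(BJ)/def2-SVP, in electronic energy, raises the barrier, counted from the reactant at its lowest located minimum, by 5.4 kcal/mol, and going from the gas phase to the SMD (solvation model based on density) continuum model of acetonitrile at B3LYP-D3(BJ)/def2-SVP, in electronic energy, raises the barrier, counted from the reactant at its lowest located minimum, by 7.1 kcal/mol.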